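`Br[c:9]1o[cH:2][cH:6][cH:1]1.Fc1ccc([CH:4]=[O:5])cc1`

Bromine sits on C9, the furan carbon next to the ring oxygen. C2, on the other side of that oxygen, carries a hydrogen. C4 is the aldehyde carbon, with a hydrogen and the fluorophenyl ring on it, and O5 is its oxygen. Here is the step as drawn: `Br[c:9]1o[cH:2][cH:6][cH:1]1.Fc1ccc([CH:4]=[O:5])cc1>>Fc1ccc([C@H:4]2[C@H:2]3O[C@:9](Br)([CH:1]=[CH:6]3)[O:5]2)cc1`. I read the changes off the product. C2-C4 forms. C9-O5 forms. That makes two new bonds, one at each end of the furan's carbon chain. C4-O5 drops to a single bond. C2-C6 drops to a single bond, C1-C9 drops to a single bond, and C6-C1 rises to a double bond. The ring oxygen stays on both C2 and C9, and the bromine stays on C9. As drawn, from left to right, this step is a hetero-Diels-Alder reaction of a diene with a heterodienophile.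

Now the geometry. The saddle point and the minima on both sides were optimised at B3LYP-D3(BJ)/def2-SVP, and I keep those structures throughout. Every other level is a single point on them. That leaves me with open questions. How high is the saddle point at the geometry's own level? What do the other levels give on the same structures? What becomes of the reaction energy? How far does each barrier stand from the geometry's own number? I take them one at a time.

Here the level is B3LYP-D3(BJ)/def2-SVP in the gas phase, energies are told in electronic energy and a barrier is measured from the separated molecules, save where something else is named. I start at home: the computed step has a barrier of 25.5 kcal/mol in electronic energy above the separated molecules at B3LYP-D3(BJ)/def2-SVP in the gas phase. I swap the basis set next, and the same structures carry a barrier of 24.2 kcal/mol in electronic energy above the separated molecules at B3LYP-D3(BJ)/6-31G(d)//B3LYP-D3(BJ)/def2-SVP in the gas phase. Now I take the dispersion term away, and the step shows a barrier of 33.4 kcal/mol in electronic energy above the separated molecules at B3LYP/def2-SVP//B3LYP-D3(BJ)/def2-SVP in the gas phase. Swapping the basis set once again leaves a barrier of 32.0 kcal/mol in electronic energy above the separated molecules at B3LYP/6-31G(d)//B3LYP-D3(BJ)/def2-SVP in the gas phase. The other functional brings a barrier of 21.5 kcal/mol in electronic energy above the separated molecules at PBE0-D3(BJ)/def2-SVP//B3LYP-D3(BJ)/def2-SVP in the gas phase. One last basis set gives a barrier of 23.6 kcal/mol in electronic energy above the separated molecules at PBE0-D3(BJ)/def2-TZVP//B3LYP-D3(BJ)/def2-SVP in the gas phase.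

Now the reaction energies, level by level in the same order. I begin with a reaction energy of 8.8 kcal/mol in electronic energy between the separate, relaxed molecules of the two sides at B3LYP-D3(BJ)/def2-SVP in the gas phase. Next comes a reaction energy of 6.3 kcal/mol in electronic energy between the separate, relaxed molecules of the two sides at B3LYP-D3(BJ)/6-31G(d)//B3LYP-D3(BJ)/def2-SVP in the gas phase. The list continues with a reaction energy of 16.5 kcal/mol in electronic energy between the separate, relaxed molecules of the two sides at B3LYP/def2-SVP//B3LYP-D3(BJ)/def2-SVP in the gas phase. After that I note a reaction energy of 14.0 kcal/mol in electronic energy between the separate, relaxed molecules of the two sides at B3LYP/6-31G(d)//B3LYP-D3(BJ)/def2-SVP in the gas phase. The calculation also yields a reaction energy of 1.1 kcal/mol in electronic energy between the separate, relaxed molecules of the two sides at PBE0-D3(BJ)/def2-SVP//B3LYP-D3(BJ)/def2-SVP in the gas phase. I close this list with a reaction energy of 3.4 kcal/mol in electronic energy between the separate, relaxed molecules of the two sides at PBE0-D3(BJ)/def2-TZVP//B3LYP-D3(BJ)/def2-SVP in the gas phase.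

Back to the barrier, and to the distance of each level from home. Taking the basis set alone, from B3LYP-D3(BJ)/def2-SVP to B3LYP-D3(BJ)/6-31G(d)//B3LYP-D3(BJ)/def2-SVP the barrier, counted from the separated molecules, falls by 1.3 kcal/mol; both barriers are in electronic energy in the gas phase. On the dispersion term, at B3LYP-D3(BJ)/def2-SVP, in electronic energy, the D3(BJ) dispersion term lowers the barrier, counted from the separated molecules, by 7.9 kcal/mol. With both of those swaps on the structures, from B3LYP-D3(BJ)/def2-SVP to B3LYP/6-31G(d)//B3LYP-D3(BJ)/def2-SVP the barrier, counted from the separated molecules, rises by 6.5 kcal/mol; both barriers are in electronic energy in the gas phase. Turning to the other functional, from B3LYP-D3(BJ)/def2-SVP to PBE0-D3(BJ)/def2-SVP//B3LYP-D3(BJ)/def2-SVP the barrier, counted from the separated molecules, falls by 4.0 kcal/mol; both barriers are in electronic energy in the gas phase. And with its second basis set, from B3LYP-D3(BJ)/def2-SVP to PBE0-D3(BJ)/def2-TZVP//B3LYP-D3(BJ)/def2-SVP the barrier, counted from the separated molecules, falls by 1.9 kcal/mol; both barriers are in electronic energy in the gas phase.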